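`Fc1ccccc1[C:7]#[C:9][CH2:2][S:3][CH:4]=[CH2:8]`

Start with the drawing. C7 is one end of the triple bond and carries a fluorophenyl ring. C9, the other end, carries the methylene carbon C2. C2 is bonded to sulfur S3, and S3 also holds the vinyl group, C4 with its terminal carbon C8.

The step as drawn: `Fc1ccccc1[C:7]#[C:9][CH2:2][S:3][CH:4]=[CH2:8]>>Fc1ccccc1[C:7]([CH2:8][CH:4]=[S:3])=[C:9]=[CH2:2]`.

As drawn, from left to right, this step is a propargyl Claisen-type [3,3]-sigmatropic rearrangement to an allene.

Comparing the two sides, C8-C7 forms and S3-C2 breaks, and the reacting atoms form a ring of six atoms at the transition state. C4-S3 rises to a double bond, C2-C9 rises to a double bond, C8-C4 drops to a single bond and C9-C7 drops to a double bond.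

How high should this be? The forecaster reasoned that the long and weak S3-C2 bond would make the breaking part easier than in the oxygen version. It expected a cost on the other side, since the new bond would have to form at a linear carbon that must bend. Partly decoupling the aryl ring from the triple bond was expected to cost something too. It expected these effects to leave the barrier somewhat below that of the oxygen version.

For the reaction energy the forecaster judged the balance close. It reasoned that a new carbon-carbon sigma bond and a cumulated double bond would be paid for with a carbon-sulfur sigma bond and two pi bonds. A thioaldehyde was thought to be a poor energy sink. The forecaster reasoned that the retained aryl conjugation and the weak bond given up would help, and it expected the step to be slightly downhill.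

Now the numbers: energies are given in electronic energy at ωB97M-V/def2-TZVP//B3LYP-D3(BJ)/def2-SVP in the gas phase and a barrier is counted from the reactant at its lowest located minimum, unless something else is named. The calculation gives a barrier of 28.9 kcal/mol at ωB97M-V/def2-TZVP//B3LYP-D3(BJ)/def2-SVP in the gas phase, in electronic energy, above the reactant at its lowest located minimum. On the height of the saddle point, the blind forecast of 27.0 kcal/mol for the barrier in electronic energy above the reactant at its lowest located minimum at ωB97M-V/def2-TZVP//B3LYP-D3(BJ)/def2-SVP in the gas phase turned out 1.9 kcal/mol too low, which counts as a hit.

Next up is a barrier of 28.1 kcal/mol at ωB97M-V/def2-TZVP//B3LYP-D3(BJ)/def2-SVP in the gas phase, in electronic energy with zero-point energy, above the reactant at its lowest located minimum. At B3LYP-D3(BJ)/def2-SVP in the gas phase, electronic energy with zero-point energy in place of electronic energy moves the barrier, counted from the reactant at its lowest located minimum, by 0.8 kcal/mol: the two values count as about the same.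

The enthalpy of activation is the heat content of the saddle point minus that of the reactant, with zero-point and thermal energy included. That definition brings a barrier of 27.5 kcal/mol at ωB97M-V/def2-TZVP//B3LYP-D3(BJ)/def2-SVP in the gas phase, in enthalpy, above the reactant at its lowest located minimum. At B3LYP-D3(BJ)/def2-SVP in the gas phase, enthalpy in place of electronic energy lowers the barrier, counted from the reactant at its lowest located minimum, by 1.4 kcal/mol.

Then comes a barrier of 30.2 kcal/mol at ωB97M-V/def2-TZVP//B3LYP-D3(BJ)/def2-SVP in the gas phase, in free energy (harmonic, 1 atm), above the reactant at its lowest located minimum. At B3LYP-D3(BJ)/def2-SVP in the gas phase, free energy (harmonic, 1 atm) in place of electronic energy raises the barrier, counted from the reactant at its lowest located minimum, by 1.3 kcal/mol.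

Treating the low modes after Grimme brings a barrier of 29.3 kcal/mol at ωB97M-V/def2-TZVP//B3LYP-D3(BJ)/def2-SVP in the gas phase, in free energy (low modes after Grimme, 1 atm), above the reactant at its lowest located minimum. At B3LYP-D3(BJ)/def2-SVP in the gas phase, free energy (low modes after Grimme, 1 atm) in place of electronic energy moves the barrier, counted from the reactant at its lowest located minimum, by 0.4 kcal/mol: the two values count as about the same.

Changing the standard state gives a barrier of 30.2 kcal/mol at ωB97M-V/def2-TZVP//B3LYP-D3(BJ)/def2-SVP in the gas phase, in free energy (harmonic, 1 M), above the reactant at its lowest located minimum. The Grimme treatment there comes to a barrier of 29.3 kcal/mol at ωB97M-V/def2-TZVP//B3LYP-D3(BJ)/def2-SVP in the gas phase, in free energy (low modes after Grimme, 1 M), above the reactant at its lowest located minimum.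

Where does the step lead? The path has a -2.4 kcal/mol reaction energy at ωB97M-V/def2-TZVP//B3LYP-D3(BJ)/def2-SVP in the gas phase, in electronic energy, between the minima at the two ends of the path. The same path also has a -4.3 kcal/mol reaction energy at B3LYP-D3(BJ)/def2-SVP in the gas phase, in electronic energy, between the minima at the two ends of the path. The calculation also yields a -2.6 kcal/mol reaction energy at ωB97M-V/def2-TZVP//B3LYP-D3(BJ)/def2-SVP in the gas phase, in electronic energy, between the reactant and the product, each at its lowest located minimum. The blind forecast of -3.0 kcal/mol for the reaction energy in electronic energy between the reactant and the product, each at its lowest located minimum at ωB97M-V/def2-TZVP//B3LYP-D3(BJ)/def2-SVP in the gas phase turned out 0.4 kcal/mol too low, which counts as a hit.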